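Two small molecules meet in this case, and much can be read from them as drawn. The ketene `O=[C:7]=[CH2:4]` has a methylene carbon, C4, doubly bonded to C7, and C7 also carries the oxygen. The acid `N#[C:1][C:2](=O)O` has a cyano group whose carbon, C1, is joined by a single bond to C2, the carbon of the carboxyl group. C2 therefore sits between the cyano group and two oxygens, while C7 sits between C4 and one oxygen. The reaction as drawn is `O=[C:7]=[CH2:4].N#[C:1][C:2](=O)O>>N#[C:1][C:7](=O)[CH2:4][C:2](=O)O`. Reading the two sides against each other, C4-C2 and C7-C1 are new bonds, C2-C1 is lost, and C4-C7 drops to a single bond. In the drawn product the cyano group stands on C7, which keeps its oxygen, and the methylene carbon C4 links C7 to the carboxyl carbon C2. The reacting atoms form a ring of four atoms at the transition state.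

A forecast made from the structures alone gives this discussion its questions. The forecaster reasoned that a four-centre transfer of a single bond across a carbon-carbon double bond would be costly. It thought that the polar ketene and a partly detached cyano group would ease that cost, but it argued that no solvent would be present to support separated charge. The forecaster argued that the cyano group would bridge its old and new partners at the transition state. It reasoned that formation of C7-C1 would lead and that cleavage of C2-C1 would lag. The forecaster pictured the transition state beyond the midpoint of the change, and it concluded that the structure would be late. It expected a single stage with no intermediate valley between the complex and the product.

Two conventions apply from here on. For the energies, unless something else is named, an energy here is an electronic energy at B3LYP-D3(BJ)/def2-SVP in the gas phase, and a barrier is counted from the complex of the two partners. For the bonds, by bond order is meant the Wiberg bond order in the IAO basis.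

Where on the path does the transition state stand? The transition state lies at 49% of the stretch of the path in which the bonds change. The bonds to inspect there are the two new ones and the one being lost. At 49% of the stretch of the path in which the bonds change the electronic energy at B3LYP-D3(BJ)/def2-SVP in the gas phase is 54.7 kcal/mol above the complex of the two partners, with C4-C2 at 1.62 Å (bond order 0.76), C7-C1 at 2.37 Å (0.13), C2-C1 at 1.87 Å (0.51).

How high is this point? The climb comes out as a 54.7 kcal/mol barrier in electronic energy above the complex of the two partners at B3LYP-D3(BJ)/def2-SVP in the gas phase. Beside it stands a 50.6 kcal/mol barrier in electronic energy above the complex of the two partners at ωB97M-V/def2-TZVP//B3LYP-D3(BJ)/def2-SVP in the gas phase. On the height, the blind forecast of 42.0 kcal/mol for the barrier in electronic energy above the complex of the two partners at B3LYP-D3(BJ)/def2-SVP in the gas phase came out 12.7 kcal/mol too low. As for the place of the transition state, the blind forecast that the transition state would be late does not hold: judged by how far the bond changes have come, the transition state is central.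

How do the three bonds stand against one another at that point? At the transition state, C7-C1 is less advanced than C2-C1, and at the transition state, C2-C1 is less advanced than C4-C2.

What, then, of their sequence along the whole path? C4-C2 is half changed at 26% of the stretch of the path in which the bonds change, C2-C1 is half changed at 50% of that stretch, and C7-C1 is half changed at 71% of that stretch. The blind forecast that C7-C1 would change before C2-C1 along the path does not hold: along the path C2-C1 changes before C7-C1. Regarding the form of the profile, the forecast that the path would run in one stage holds: the path has a single stage.

The next thing to look at lies beyond the transition state: where the cyano carbon C1 stands with respect to C7 and C2, and what the energy is there. At 98% of the stretch of the path in which the bonds change the electronic energy at B3LYP-D3(BJ)/def2-SVP in the gas phase is 3.0 kcal/mol below the complex of the two partners, with C4-C2 at 1.53 Å (bond order 0.93), C7-C1 at 1.67 Å (0.85), C2-C1 at 2.47 Å (0.02). The point at 98% of that stretch is not the path's end: its energy stands 17.0 kcal/mol above the minimum at the product end of the path. The calculation gives a reaction energy in electronic energy between the minima at the two ends of the path at B3LYP-D3(BJ)/def2-SVP in the gas phase that comes to -20.0 kcal/mol.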